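How does the step `COc1ccc(-[n:9]2[n:2][c:1](C)[o:4][c:6]2=O)cc1>>COc1ccc([N-:9][N+:2]#[C:1]C)cc1.O=[C:6]=[O:4]` run along its path, which bonds change, and how high is its barrier?

The reactant `COc1ccc(-[n:9]2[n:2][c:1](C)[o:4][c:6]2=O)cc1` is a five-membered ring that bears a methoxyphenyl group and a methyl group. The methoxyphenyl group sits on N9 and the methyl group on C1. C6 carries the carbonyl oxygen, and O4 links C6 to C1. N2 joins N9 to C1. Two ring bonds break, C1-O4 and N9-C6. As drawn, from left to right, this step is a loss of carbon dioxide from a 1,3,4-oxadiazol-2(3H)-one to a nitrile imine. As drawn, O4 and C6 leave with the carbonyl oxygen as `O=C=O`, and `C[C:1]#[N+:2][N-:9]c1ccc(OC)cc1` remains, with N2 and C1 triply bonded, a negative formal charge on N9 and a positive one on N2.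

The forecaster argued that the step would lose two bonds and make none, and that releasing a dipole with separated charges would be costly. The forecaster expected C1-O4 to lengthen first because growth at C1-N2 would compensate that cleavage at once. N9-C6 was expected to follow in the same event because the aryl group on N9 would conjugate only once that bond was largely gone. The forecaster reasoned that an endothermic step would put the transition state at the centre of the path. The forecaster expected a smooth descent from there and a single stage with no hidden intermediate.

In the calculation, what follows is electronic energy at B3LYP-D3(BJ)/def2-SVP in the gas phase wherever nothing else is named, with each barrier counted from the minimum at the reactant end of the path. By bond order is meant the Wiberg bond order in the IAO basis, by charge the IAO charge.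

Take the bonds C1-O4 and N9-C6 on the climb: 25% into the stretch of the path in which the bonds change, the electronic energy at B3LYP-D3(BJ)/def2-SVP in the gas phase stands at 38.9 kcal/mol above the minimum at the reactant end of the path; C1-O4 is 1.87 Å long (bond order 0.61), N9-C6 is 1.50 Å long (0.91).

Where does the transition state lie? The transition state comes at 55% of the stretch of the path in which the bonds change. For C1-O4 and N9-C6 at that saddle point, 55% into the stretch of the path in which the bonds change, the electronic energy at B3LYP-D3(BJ)/def2-SVP in the gas phase stands at 54.6 kcal/mol above the minimum at the reactant end of the path; C1-O4 is 2.32 Å long (bond order 0.14), N9-C6 is 1.75 Å long (0.54).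

Do C1-O4 and N9-C6 change together or one after the other? The blind forecast that C1-O4 would change before N9-C6 along the path has the numbers leaning in its favour: they put C1-O4 ahead, though not by enough on every measure for a firm call. At the transition state, C1-O4 is further along than N9-C6.

How far have the bond changes come there? The blind forecast that the transition state would be central does not hold: judged by how far the bond changes have come at the transition state, 70% on average (under 40% early, over 60% late), the transition state is late; the per cent of the stretch says where it lies on the way, which is another measure.

How high is the barrier? The calculation gives a 60.2 kcal/mol barrier in electronic energy above the minimum at the reactant end of the path at ωB97M-V/def2-TZVP//B3LYP-D3(BJ)/def2-SVP in the gas phase. On the path itself the figure is a 54.6 kcal/mol barrier in electronic energy above the minimum at the reactant end of the path at B3LYP-D3(BJ)/def2-SVP in the gas phase. The blind forecast of 39.0 kcal/mol for the barrier in electronic energy above the minimum at the reactant end of the path at B3LYP-D3(BJ)/def2-SVP in the gas phase came out 15.6 kcal/mol too low.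

On the form of the profile, the blind forecast that the path would run in one stage holds: the path has a single stage.

At 55% of the stretch of the path in which the bonds change the path is not yet at its end: the energy there lies 15.8 kcal/mol above the minimum at the product end of the path. The calculation finds a 38.8 kcal/mol reaction energy in electronic energy between the minima at the two ends of the path at B3LYP-D3(BJ)/def2-SVP in the gas phase.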